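`[Rh+2:4]<-1<-2<-3<-4(<-[c-]5([c]4([c]1([c]3([c]25C)C)C)C)C)([O:3]C(C)=[O:1])<-[n:2]1c(-c2nc3ccc(cc3c([cH:5]2)C(O)=O)F)cccc1>>[Rh+2:4]1<-2<-3<-4<-5(<-[n:2]6ccccc6-c6nc7c(c(C(O)=O)[c:5]16)cc(cc7)F)(<-[c]1([c]5(C)[c]4([c-]3(C)[c]21C)C)C)<-[O:3]=C(C)[OH:1]`

I start at the fluorine on the benzene half of the quinoline and walk towards the metal. I cross the ring fusion and reach the pyridine half. There a carboxylic acid hangs on a ring carbon. Beside that carbon stands C5, carrying H5. Beyond C5 comes the ring carbon next to the quinoline nitrogen. That carbon holds a pyridine ring, and the pyridine nitrogen, N2, sits on Rh4. My walk ends at the metal.

The origin of both geometries and energies is OrbMol v2, a neural network potential.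

In the starting complex Rh4 carries pentamethylcyclopentadienyl and acetate. O3 is the acetate oxygen on the metal. O1 is the other acetate oxygen, joined to the same carbon. By the drawing, Rh4-C5 and H5-O1 form, and C5-H5 breaks.

The drawing shows a metalation of an aromatic carbon by rhodium, with the proton passed to a bound carboxylate.

In the end form I read a new ring: Rh4, N2, a pyridine carbon, a quinoline carbon and C5. Acetic acid stays on the metal through O3, and O1 now carries the former H5. The carboxylic acid on the quinoline stays as drawn.

The drawing leaves me questions. Where is C5 before anything happens? At the start C5 touches Rh4, though no bond is drawn. How does that contact tighten? Rh4-C5 runs from 2.57 Å through 2.24 Å at the transition state to 2.07 Å. Where is H5 in transit? C5-H5 is 1.10 Å at the start and 1.34 Å at the transition state. At the saddle point H5-O1 is 1.31 Å, at the end 0.98 Å. Does it travel in a line? The angle C5-H5-O1 measures 164° at the saddle point. How does the acetate stay attached to the metal? Rh4-O3 passes from 2.04 Å through 2.10 Å in the transition structure to 2.17 Å. How wide are the angles at the metal? The angle N2-Rh4-C5 is 76° in the transition structure and 79° at the end, and at the transition state the angle O3-Rh4-C5 comes to 101°.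

Now I turn to the energies.

OrbMol v2 aims to copy ωB97M-V/def2-TZVPD; a small network taught at this level on similar steps corrected the electronic energies.

The whole is a singly charged cation, computed without a counterion.

Counting starts at the starting form, with gas-phase electronic energy.

The climb costs a 5.7 kcal/mol barrier.

The barrier comes from one starting conformer.

Does the step pay off? The second minimum sits 9.8 kcal/mol below the first. I also read an activation barrier of 15.5 kcal/mol for the way back. Two caveats stay with me. The start is the form with one arm of the carboxylate free, and the cost of getting there from the chelate is not counted. Zero-point energy is left out of the electronic energies, and a hydrogen moves in this step.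

Just this one step of the cycle was computed.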